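I have one drawing in front of me: `O=Cc1ccc([C:9]#[N+:4][S-:5])cc1.N#C[C:1]#[C:7]C#N>>N#C[c:1]1[c:9](-c2ccc(C=O)cc2)[n:4][s:5][c:7]1C#N`. The forecaster thought that a large driving force should lie in this step. As drawn, from left to right, this step is a 1,3-dipolar cycloaddition of a nitrile sulfide to an alkyne. Partner A is `O=Cc1ccc([C:9]#[N+:4][S-:5])cc1`, which bears N4, S5 and C9, and partner B is `N#C[C:1]#[C:7]C#N`, which bears C1 and C7.

I read the atoms before anything else. C9 carries a benzene ring, and that ring bears a formyl group. N4 stands between C9 and S5. C1 and C7 are the two carbons of the triple bond, and each bears a cyano group. The product is drawn with a five-membered ring. Two bonds form: C9-C1 and S5-C7. That much I can commit to from the drawing alone.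

Back to the forecaster. It reasoned that a high-energy dipole and an electron-poor alkyne should give a very stable ring. It expected a strongly exothermic step. The forecaster concluded that the transition state should sit early, with both new bonds still long.

I follow its thought on the lengths. The forecaster reasoned that the sulfur end of the dipole should be the nucleophilic end and that the carbon end should be the electrophilic one. It thought that the two cyano groups should make partner B a strong acceptor with a low-lying vacant orbital. The forecaster argued that the main flow of electrons should run from the occupied orbital of partner A into that vacant orbital. It expected a sulfur-carbon bond to be longer by nature than a carbon-carbon bond. The forecaster guessed a length for C9-C1 and one for S5-C7 from these thoughts.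

Then the barrier. The forecaster judged partner A and partner B to be very reactive, so the electronic barrier should be low. It expected the entropy cost of joining two molecules to raise the free-energy barrier above that. The forecaster concluded on one figure for the barrier.

Now I turn to the calculation. Every energy needs its frame: the level is B3LYP-D3(BJ)/def2-TZVP//B3LYP-D3(BJ)/def2-SVP in the gas phase and the energies are given in free energy (harmonic, 1 M), unless something else is named; a barrier is counted from the separated molecules. I begin with the whole step, where the calculation has a reaction energy in free energy (harmonic, 1 M) between the separate, relaxed molecules of the two sides at B3LYP-D3(BJ)/def2-TZVP//B3LYP-D3(BJ)/def2-SVP in the gas phase that comes to -61.9 kcal/mol.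

How high is the pass? In the calculation, the barrier in free energy (harmonic, 1 M) above the separated molecules in the gas phase, always with the saddle point and the minima on both sides as optimised at B3LYP-D3(BJ)/def2-SVP, comes to 11.7 kcal/mol at B3LYP-D3(BJ)/def2-SVP, 14.6 kcal/mol at M06-2X/6-311+G(d,p), 15.1 kcal/mol at M06-2X/def2-TZVP, 15.8 kcal/mol at ωB97X-D/6-311+G(d,p) and 12.8 kcal/mol at B3LYP-D3(BJ)/def2-TZVP. The blind forecast of 15.0 kcal/mol for the barrier in free energy (harmonic, 1 M) above the separated molecules at B3LYP-D3(BJ)/def2-TZVP//B3LYP-D3(BJ)/def2-SVP in the gas phase lies 2.2 kcal/mol over the calculated value.

Next, the shape of the path. The path has a single stage, and along the path S5-C7 and C9-C1 change together.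

I go to the saddle point and take the new bonds one at a time. The optimised structure has C9-C1 measuring 2.43 Å at the transition state. The forecast of 2.45 Å for C9-C1 is 0.02 Å longer than the calculated value and counts as a hit. The contact at sulfur shows S5-C7 measuring 2.50 Å. The forecast of 2.35 Å for S5-C7 is 0.15 Å shorter than the calculated value and counts as a hit. The finished ring has C9-C1 measuring 1.45 Å at the product end of the path and S5-C7 measuring 1.73 Å.

How far have the bonds come? I need a convention for that: charges are IAO charges and bond orders are Wiberg bond orders in the IAO basis, at B3LYP-D3(BJ)/def2-SVP. The saddle point carries C9-C1 with a bond order of 0.19 at the transition state and S5-C7 with a bond order of 0.30. The old multiple bonds stand beside them, with C9-N4 with a bond order of 2.19 and C1-C7 with a bond order of 2.25. C9-C1 has made 15% of its change in bond order, and S5-C7 has made 25% of its change in bond order. On average the two forming bonds stand at 20% of their change in bond order. The blind forecast that the transition state would be early holds: this is an early transition state. On the same geometries the more reliable ωB97M-V/def2-TZVP gives this step a reaction energy of -75.0 kcal/mol in free energy.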